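I begin with the left side as drawn. `C1CC[CH:7]=[N+:5]([O-:8])C1` is a six-membered ring. N5 carries O8 and a formal plus charge, and O8 carries a formal minus charge. C7 is double-bonded to N5 and holds one hydrogen. `COCC[C:1]#[CH:6]` has a triple bond between C1 and C6. C6 holds a hydrogen, and C1 carries a chain of two methylene groups that ends in a methoxy group.

I write the whole change down: `C1CC[CH:7]=[N+:5]([O-:8])C1.COCC[C:1]#[CH:6]>>COCC[C:1]1=[CH:6][C@H:7]2CCCC[N:5]2[O:8]1`.

As drawn, from left to right, this step is a 1,3-dipolar cycloaddition of a nitrone to an alkyne.

Now I read the right side. Two bonds form: C7-C6 and O8-C1. C7-N5 drops to a single bond. C1 and C6 share a double bond in the product. The new five-membered ring holds C1, C6, C7, N5 and O8, and it shares the bond C7-N5 with the old six-membered ring. At the transition state the reacting atoms form a ring of five atoms.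

How high is the pass? The forecaster reasoned that neither partner carries an activating group, so the frontier orbital gaps should be moderate. The alkyne should also have to bend out of linearity, and that should cost more than the same distortion of an alkene. The forecaster concluded that the barrier should sit somewhat above that of an activated partner.

What about the far side? The forecaster argued that two pi bonds are traded for two sigma bonds. It expected a strongly negative reaction energy from that trade.

Now I need numbers. Here the level is ωB97M-V/def2-TZVP//B3LYP-D3(BJ)/def2-SVP in the gas phase, energies are told in electronic energy and a barrier is measured from the separated molecules, save where something else is named.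

The calculation places the saddle point at a barrier of 14.9 kcal/mol above the separated molecules, in electronic energy at ωB97M-V/def2-TZVP//B3LYP-D3(BJ)/def2-SVP in the gas phase.

The blind forecast of 15.0 kcal/mol for the barrier in electronic energy above the separated molecules at ωB97M-V/def2-TZVP//B3LYP-D3(BJ)/def2-SVP in the gas phase proved 0.1 kcal/mol too high, which counts as a hit.

I keep the geometries and change the method. On the geometries optimised at B3LYP-D3(BJ)/def2-SVP, the saddle point's and those of the minima on both sides, the barrier in electronic energy above the separated molecules in the gas phase comes to 9.1 kcal/mol at B3LYP-D3(BJ)/def2-SVP, 17.2 kcal/mol at B3LYP/6-31G(d), 16.6 kcal/mol at M06-2X/def2-TZVP and 14.9 kcal/mol at ωB97M-V/def2-TZVP.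

I compare two of these with the geometry's own level. Going from B3LYP-D3(BJ)/def2-SVP to B3LYP/6-31G(d)//B3LYP-D3(BJ)/def2-SVP, in electronic energy in the gas phase, raises the barrier, counted from the separated molecules, by 8.1 kcal/mol. Going from B3LYP-D3(BJ)/def2-SVP to M06-2X/def2-TZVP//B3LYP-D3(BJ)/def2-SVP, in electronic energy in the gas phase, raises the barrier, counted from the separated molecules, by 7.5 kcal/mol.

Last, I surround the molecules with a continuum. I take one solvent with two models. Going from the gas phase to a conductor-like polarizable continuum model of toluene at B3LYP-D3(BJ)/def2-SVP, in electronic energy, raises the barrier, counted from the separated molecules, by 2.4 kcal/mol. Going from the gas phase to the SMD (solvation model based on density) continuum model of toluene at B3LYP-D3(BJ)/def2-SVP, in electronic energy, raises the barrier, counted from the separated molecules, by 2.7 kcal/mol.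

Now I take the second solvent. Going from the gas phase to a conductor-like polarizable continuum model of acetonitrile at B3LYP-D3(BJ)/def2-SVP, in electronic energy, raises the barrier, counted from the separated molecules, by 4.4 kcal/mol. Going from the gas phase to the SMD (solvation model based on density) continuum model of acetonitrile at B3LYP-D3(BJ)/def2-SVP, in electronic energy, raises the barrier, counted from the separated molecules, by 3.9 kcal/mol.

Where does the step lead? The path ends with a reaction energy that comes to -42.2 kcal/mol between the minima at the two ends of the path, in electronic energy at ωB97M-V/def2-TZVP//B3LYP-D3(BJ)/def2-SVP in the gas phase. The geometry's own level gives a reaction energy that comes to -39.2 kcal/mol between the minima at the two ends of the path, in electronic energy at B3LYP-D3(BJ)/def2-SVP in the gas phase. I also note a reaction energy that comes to -48.7 kcal/mol between the separate, relaxed molecules of the two sides, in electronic energy at ωB97M-V/def2-TZVP//B3LYP-D3(BJ)/def2-SVP in the gas phase.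

The blind forecast of -36.0 kcal/mol for the reaction energy in electronic energy between the separate, relaxed molecules of the two sides at ωB97M-V/def2-TZVP//B3LYP-D3(BJ)/def2-SVP in the gas phase proved 12.7 kcal/mol too high.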